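`CC(=O)[CH:5]=[N+:2]=[N-:9].COC(=O)C[C:8]#[C:7]C`

Start at the reactant end of the path, where C5 and C7 are still unbonded, and so are N9 and C8. The step as drawn is `CC(=O)[CH:5]=[N+:2]=[N-:9].COC(=O)C[C:8]#[C:7]C>>COC(=O)C[C:8]1=[C:7](C)[C@H:5](C(C)=O)[N:2]=[N:9]1`.

As drawn, from left to right, this step is a 1,3-dipolar cycloaddition of a diazo compound to an alkyne.

On the left, the diazo compound `CC(=O)[CH:5]=[N+:2]=[N-:9]` holds a chain of three atoms, C5, N2 and N9. C5 carries one hydrogen and the acetyl group, N2 bears the formal positive charge and N9 the formal negative charge. The alkyne `C[C:7]#[C:8]CC(=O)OC` has its triple bond between C7 and C8. C7 carries a methyl group, and C8 carries a methylene group, which in turn bears the methyl ester group. On the right, C5 is bonded to C7 and N9 to C8, so two bonds form and a ring of five atoms closes: C5, N2, N9, C8 and C7. C5-N2 drops to a single bond in the drawing, and C7-C8 is drawn as a double bond in the ring. N2 and N9 stay bonded to each other. C5 is now a ring carbon bearing the hydrogen and the acetyl group.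

From here on, read every energy as electronic energy at B3LYP-D3(BJ)/def2-SVP in the gas phase unless the sentence names something else, and every barrier as measured from the complex of the two partners. Likewise, by bond order is meant the Wiberg bond order in the IAO basis, by charge the IAO charge.

The atoms to look at are the two pairs that the drawing joins, C5 with C7 and N9 with C8. Where do they stand near the start of the stretch in which the bonds change? 2% into the stretch of the path in which the bonds change, the electronic energy at B3LYP-D3(BJ)/def2-SVP in the gas phase stands at 13.7 kcal/mol above the complex of the two partners; C5-C7 is 2.63 Å long (bond order 0.06), N9-C8 is 2.53 Å long (0.06).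

How high is the barrier that the path has to cross? The climb comes out as a barrier of 23.4 kcal/mol in electronic energy above the complex of the two partners at B3LYP-D3(BJ)/def2-SVP in the gas phase. Beside it stands a barrier of 25.2 kcal/mol in electronic energy above the complex of the two partners at ωB97M-V/def2-TZVP//B3LYP-D3(BJ)/def2-SVP in the gas phase.

Where on the path does the transition state lie? The transition state comes at 34% of the stretch of the path in which the bonds change. And how far have the bond changes come there? Judged by how far the bond changes have come at the transition state, 29% on average (under 40% early, over 60% late), the transition state is early; the per cent of the stretch says where it lies on the way, which is another measure. Along the path the bonds change in one stage. The optimised transition state has its reacting atoms in a ring of five atoms, and it is s-trans: the carbonyl group on C5 has its oxygen on the side of its bond to C5 away from the double bond C5-N2.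

Past the transition state, the bonds to read are again C5-C7 and N9-C8. How long are these two on the way down? 76% into the stretch of the path in which the bonds change, the electronic energy at B3LYP-D3(BJ)/def2-SVP in the gas phase stands at 5.4 kcal/mol below the complex of the two partners; C5-C7 is 1.76 Å long (bond order 0.83), N9-C8 is 1.77 Å long (0.81).

The path goes on beyond the point at 76% of that stretch: the energy there is still 33.0 kcal/mol above the minimum at the product end of the path. The calculation gives a reaction energy in electronic energy between the minima at the two ends of the path at B3LYP-D3(BJ)/def2-SVP in the gas phase that comes to -38.4 kcal/mol.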